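Read as drawn, `N[CH2:5][OH:1]` carries an amino group and a hydroxyl group on one carbon, C5, and H5 is one of the two hydrogens on that carbon. Its partner `C[NH:4][N:2]=[O:7]` has a methyl group on N4, and N4 is joined to N2, the nitrogen that holds the double bond to O7. Two hydrogens have to change molecule: H5 moves from C5 to N2, and H1 moves from O1 to O7. C5-H5 and O1-H1 break, while H5-N2 and H1-O7 form. In the same step C5-O1 rises to a double bond and N2-O7 drops to a single bond, and the products are `NC=O` and `CNNO`.

At the saddle point six atoms, C5, H5, N2, O7, H1 and O1, form a ring, and a bond that is drawn alike on both sides and changes only in its computed order lies outside it. This saddle point and the minima on both sides were optimised at B3LYP-D3(BJ)/def2-SVP; each other level discussed here is a single point on those geometries. Two questions are open. How high is the barrier at each level? And how far does the number differ from one level to the next?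

Unless something else is named, an energy here is an electronic energy at B3LYP-D3(BJ)/def2-SVP in the gas phase, and a barrier is counted from the separated molecules. The level of the optimisation itself yields a 26.7 kcal/mol barrier in electronic energy above the separated molecules at B3LYP-D3(BJ)/def2-SVP in the gas phase. The first of the single points gives a 37.0 kcal/mol barrier in electronic energy above the separated molecules at M06-2X/def2-TZVP//B3LYP-D3(BJ)/def2-SVP in the gas phase. The second single point comes to a 38.5 kcal/mol barrier in electronic energy above the separated molecules at ωB97M-V/def2-TZVP//B3LYP-D3(BJ)/def2-SVP in the gas phase.

The overall energy of the step is a separate matter, and the same three levels speak to it. The optimisation level yields a -5.2 kcal/mol reaction energy in electronic energy between the separate, relaxed molecules of the two sides at B3LYP-D3(BJ)/def2-SVP in the gas phase. The first single point gives a -5.8 kcal/mol reaction energy in electronic energy between the separate, relaxed molecules of the two sides at M06-2X/def2-TZVP//B3LYP-D3(BJ)/def2-SVP in the gas phase. The second comes to a -6.0 kcal/mol reaction energy in electronic energy between the separate, relaxed molecules of the two sides at ωB97M-V/def2-TZVP//B3LYP-D3(BJ)/def2-SVP in the gas phase.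

What remains is the distance of each single-point barrier from the barrier of the optimisation level, taken in the same order. In electronic energy in the gas phase, the change from B3LYP-D3(BJ)/def2-SVP to M06-2X/def2-TZVP//B3LYP-D3(BJ)/def2-SVP raises the barrier, counted from the separated molecules, by 10.3 kcal/mol. For the second single point, in electronic energy in the gas phase, the change from B3LYP-D3(BJ)/def2-SVP to ωB97M-V/def2-TZVP//B3LYP-D3(BJ)/def2-SVP raises the barrier, counted from the separated molecules, by 11.8 kcal/mol.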